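Look at the molecule with me, `C[C@@H:8]([OH:9])[C@H:3](C#N)[CH3:6]`, and read what sits where. C8 carries a methyl group and the hydroxyl oxygen O9, which holds H9. Its neighbour C3 carries the cyano group and the methyl carbon C6, and H6 is one of the hydrogens on C6. What comes out of the step? Three molecules: `CC=O`, `C=CC#N` and `[H][H]`.

Which bonds have to change for that? Go through them with the drawn structures before you. C8-C3 breaks, and that cuts the skeleton into its two carbon fragments. O9-H9 breaks and C6-H6 breaks, which sets two hydrogen atoms free, and H9-H6 forms between them. On the oxygen side C8-O9 rises to a double bond. On the cyano side C3-C6 rises to a double bond. Now count the atoms that take part: H9, O9, C8, C3, C6, H6. At the saddle point these reacting atoms form a ring of six.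

The saddle point and the minima on both sides of it were optimised at B3LYP-D3(BJ)/def2-SVP; the other levels are single points on those geometries. That leaves you with questions. How high is the climb when three bonds break in the same step? How much does the number move when the level changes while the geometries stay? And what does the dispersion term do to it?

Before any energy, the convention: barriers are counted from the minimum at the reactant end of the path; unless something else is named they are given in electronic energy, in the gas phase, at B3LYP-D3(BJ)/def2-SVP.

Take the barriers in turn, one functional after another. For this fragmentation the calculation gives the following: with the saddle point and the minima on both sides kept as optimised at B3LYP-D3(BJ)/def2-SVP, the barrier in electronic energy above the minimum at the reactant end of the path in the gas phase comes to 78.2 kcal/mol at B3LYP/def2-SVP, 88.0 kcal/mol at M06-2X/def2-TZVP and 77.1 kcal/mol at B3LYP-D3(BJ)/def2-SVP.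

What about the energy between the two ends of the path? At the geometry's own level the calculation gives a reaction energy of 41.8 kcal/mol in electronic energy between the minima at the two ends of the path at B3LYP-D3(BJ)/def2-SVP in the gas phase. Leaving the dispersion term out, it gives a reaction energy of 38.9 kcal/mol in electronic energy between the minima at the two ends of the path at B3LYP/def2-SVP//B3LYP-D3(BJ)/def2-SVP in the gas phase. With the other functional it gives a reaction energy of 47.4 kcal/mol in electronic energy between the minima at the two ends of the path at M06-2X/def2-TZVP//B3LYP-D3(BJ)/def2-SVP in the gas phase.

Now the shifts of the barrier, in the same order. As for the dispersion term, at B3LYP-D3(BJ)/def2-SVP, in electronic energy, the D3(BJ) dispersion term lowers the barrier, counted from the minimum at the reactant end of the path, by 1.1 kcal/mol. As for the change of functional and basis set, going from B3LYP-D3(BJ)/def2-SVP to M06-2X/def2-TZVP//B3LYP-D3(BJ)/def2-SVP, in electronic energy in the gas phase, raises the barrier, counted from the minimum at the reactant end of the path, by 10.9 kcal/mol.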